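Before any number is trusted, it pays to see what the drawing alone allows. The first reactant, `[CH2:2]=[O+:8][O-:7]`, is a chain of three heavy atoms: a methylene carbon C2, a central oxygen O8 that carries the formal positive charge, and an end oxygen O7 that carries the negative one. The second, `CO[C:1]1=[CH:5]CCCC1=O`, is a six-membered carbon ring with a ketone in it. C1 bears a methoxy group and is the direct neighbour of the ketone carbon. C5 bears one hydrogen and continues into the chain of ring methylenes. C1 and C5 are joined by a double bond.

The product `CO[C@@:1]12C(=O)CCC[C@@H:5]1[O:7][O:8][CH2:2]2` shows what has to happen. C2-C1 forms and O7-C5 forms, so a five-membered ring with two adjacent oxygens is fused onto the carbocycle. C1-C5 drops to a single bond, and C2-O8 drops to a single bond as well. The transition state located for this reaction has the exo shape.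

That leaves questions which no drawing settles. Where on the path does the transition state lie? How do the two new bonds compare there? How high is the climb?

To speak of partial bonds a convention has to be fixed: the bond orders are of Wiberg's kind, in the IAO basis and the charges are IAO charges. The same holds for energies: energies are given in electronic energy at B3LYP-D3(BJ)/def2-SVP in the gas phase, unless something else is named, and a barrier is counted from the complex of the two partners.

What has to be known at the reactant end is how distant the two pairs of atoms are and what the energy is. In the calculation, 4% into the stretch of the path in which the bonds change, the electronic energy at B3LYP-D3(BJ)/def2-SVP in the gas phase stands at 1.4 kcal/mol above the complex of the two partners; C2-C1 is 2.65 Å long (bond order 0.08), O7-C5 is 2.60 Å long (0.08).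

The next thing to ask is whether the path has any resting place between its ends. On that, the path has a single stage.

Then the position of the top. According to the computed path, the transition state comes at 34% of the stretch of the path in which the bonds change. Counting bond changes, judged by how far the bond changes have come, the transition state is early.

How do the two forming bonds stand at that top? The bond orders say that at the transition state, C2-C1 and O7-C5 are about equally far along. A sceptic also wants the midpoints of the two bonds along the path: C2-C1 is half changed at 54% of the stretch of the path in which the bonds change, and O7-C5 is half changed at 56% of that stretch.

How high is the top itself? The geometry's own level yields a barrier of 3.5 kcal/mol in electronic energy above the complex of the two partners at B3LYP-D3(BJ)/def2-SVP in the gas phase. One method alone is thin evidence, and a second energy on the same geometry comes out as a barrier of 5.4 kcal/mol in electronic energy above the complex of the two partners at ωB97M-V/def2-TZVP//B3LYP-D3(BJ)/def2-SVP in the gas phase.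

What remains is to look beyond the top, toward the product end, at the same two distances and at the energy there: 76% into the stretch of the path in which the bonds change, the electronic energy at B3LYP-D3(BJ)/def2-SVP in the gas phase stands at 15.2 kcal/mol below the complex of the two partners; C2-C1 is 1.78 Å long (bond order 0.76), O7-C5 is 1.84 Å long (0.71).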